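Here is the step as drawn: `O=C1OCCc2c1cccc2[CH:2]=[O:3].C/[CH:7]=[CH:10]/[N:11]1CCC[C@H]1[C:4](=O)[OH:5]>>C[C@@H:7]([C@@H:2](c1cccc2c1CCOC2=O)[OH:3])/[CH:10]=[N+:11]1\CCC[C@H]1[C:4](=O)[O-:5]`.

This is an addition of a proline enamine to an aldehyde.

The forecaster's first thought was that the new C2-C7 bond and the passing of H5 to O3 would come in a single act.

The drawing itself gives a chemist this much. In the substrate, C2 is the aldehyde carbon on a benzene ring, and that ring is fused to a six-membered ring ester. In the propanal proline enamine, C7 carries the methyl group and is doubly bonded to C10, and C10 is bonded to the ring nitrogen N11. H5 stands on O5 of the acid group. On the product side, C2-C7 forms and O3-H5 forms, while H5-O5 is lost. C10-C7 drops to a single bond, N11-C10 rises to a double bond, and O3-C2 drops to a single bond. The reactants carry no formal charge, whereas the product has a plus on N11 and a minus on O5.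

The forecaster reasoned that nothing around the molecules would help separate charge, so O3 should need the acid proton to cancel its growing negative charge. The forecaster expected H5 to have moved a good distance on that account. It argued that O3 would grow far more basic than O5 as the carbon-carbon bond formed, and that this would push H5 past the middle toward O3. It expected H5-O5 to be stretched and O3-H5 to be short.

For the barrier the forecaster pictured a strong pull between the acid and the aldehyde. It reasoned that this pull and the contact between the two partners would bind them firmly. It expected a real climb above that bound pair, and it reasoned that gain and climb should nearly cancel and leave a positive remainder.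

Now for the numbers. All is gas phase and electronic energy, with the separated molecules as the zero, where nothing else is named. The source of geometries and energies is the neural network potential OrbMol v2.

Begin with the proton, the part a bench chemist would look at hardest. The acid in the reactant has an H5-O5 distance of 0.98 Å at the reactant end of the path. The saddle point has an H5-O5 distance of 1.37 Å at the transition state. The forecast of 1.30 Å for H5-O5 turned out 0.07 Å too short.

Now the oxygen receiving it. The product has an O3-H5 distance of 0.98 Å at the product end of the path, and the saddle point has an O3-H5 distance of 1.09 Å at the transition state. The forecast of 1.13 Å for O3-H5 turned out 0.04 Å too long. O3-H5 at the transition state, 1.09 Å, is shorter than H5-O5, 1.37 Å.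

The carbon-carbon bond comes next. The calculation has a C2-C7 distance of 2.17 Å at the transition state, and the product has a C2-C7 distance of 1.57 Å at the product end of the path.

How far has each bond changed at the saddle point? The Wiberg bond orders come from GFN2-xTB. Around the proton the picture shows an O3-H5 bond order of 0.59 at the transition state and an H5-O5 bond order of 0.23. The new carbon-carbon link has a C2-C7 bond order of 0.36. The enamine part of the molecule shows an N11-C10 bond order of 1.40 and a C10-C7 bond order of 1.38. The carbon-oxygen bonds show an O3-C2 bond order of 1.34 and an O5-C4 bond order of 1.37.

That leaves the height of the saddle point. The step has a 9.2 kcal/mol barrier. The blind forecast of 4.0 kcal/mol for the barrier turned out 5.2 kcal/mol too low. Only one starting conformer was followed. The potential's training target was ωB97M-V/def2-TZVPD, which it reproduces approximately. The energy of the saddle point was lowered by three tenths of a kcal/mol, a correction fitted to DFT on steps of this kind.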